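The forecaster pictured one open chain with a fluorine at one end and a trifluoromethyl group at the other. The step as drawn is `FC(F)(F)/[CH:3]=[CH:5]/CCC/[CH:7]=[CH:6]/[CH:8]=[CH:1]/F>>FC(F)(F)[C@@H:3]1[C@H:1](F)[CH:8]=[CH:6][C@@H:7]2CCC[C@H:5]21`. The step drawn here, read from left to right, is an intramolecular Diels-Alder reaction. Reading the drawing from the trifluoromethyl end, C3 carries that group and is double-bonded to C5. Three methylene groups link C5 to C7. C7 is double-bonded to C6, C6 is joined to C8, and C8 is double-bonded to C1, which bears the fluorine. C1-C3 and C7-C5 are the two new bonds. C8-C6 rises to a double bond. C1-C8, C6-C7 and C3-C5 each drop to a single bond. The product, `F[C@@H]1C=C[C@@H]2CCC[C@H]2[C@@H]1C(F)(F)F`, holds a six-membered ring fused to a five-membered ring.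

The forecaster thought of the C3-C5 double bond as the partner of the four-carbon unit from C7 to C1. It reasoned that the trifluoromethyl group should pull electrons out of that double bond. The forecaster reasoned that this pull should help the two units come together. It pictured the fluorine on C1 and the trifluoromethyl group on C3 meeting at the same new bond. The forecaster expected a price there, since the group should stand in the way of C1. It reasoned that C1-C3 should be the harder bond to close. It expected C7-C5 to be held in place by the short chain and to join two less encumbered carbons. The forecaster concluded that C7-C5 should be the shorter of the two at the transition state, and that C1-C3 should stay stretched.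

The forecaster thought that the chain should spare the price of bringing two separate molecules together. It expected the three methylene groups to exact a cost in reaching the trans ring fusion, and that cost should add to the one at C1-C3. The forecaster judged the electron pull against these costs to reach a figure for the barrier. It concluded that the transition state should be central.

Now to the calculation. The saddle point on the path has a single imaginary frequency of 431i cm-1. Along the path the bonds change in one stage. How long are the new bonds there? The optimised structure has a C1-C3 distance of 2.34 Å at the transition state. The forecast of 2.45 Å for C1-C3 is 0.11 Å longer than the calculated value and counts as a hit. At the other new bond, the same structure has a C7-C5 distance of 2.16 Å. The forecast of 2.15 Å for C7-C5 is 0.01 Å shorter than the calculated value and counts as a hit. How is the motion across the saddle point shared out? Of the stretching of the two forming bonds in the imaginary mode, C1-C3 makes up 48%. The path ends with a C1-C3 distance of 1.56 Å at the product end of the path and a C7-C5 distance of 1.54 Å.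

Next come the electrons. Bond orders are Wiberg bond orders in the IAO basis and charges are IAO charges, at B3LYP-D3(BJ)/def2-SVP. C1 has a charge of 0.16 e on C1 at the reactant end of the path and a charge of 0.17 e on C1 at the transition state. C3 has a charge of -0.22 e on C3 at the reactant end of the path and a charge of -0.24 e on C3 at the transition state. At the saddle point, the two new bonds stand with a bond order of 0.31 for C1-C3 and a bond order of 0.38 for C7-C5. The bonds of the old chain carry a bond order of 1.38 for C8-C6 and a bond order of 1.47 for C1-C8, and beside them stand a bond order of 1.46 for C6-C7 and a bond order of 1.46 for C3-C5. How far along are the new bonds? C1-C3 stands at 33% of its change in bond order, and C7-C5 stands at 39% of its change in bond order. The two forming bonds have made 36% of their change in bond order on average. The blind forecast that the transition state would be central does not hold: this is an early transition state.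

That leaves the energy. The level is ωB97M-V/def2-TZVP//B3LYP-D3(BJ)/def2-SVP in the gas phase, the energies are given in free energy (low modes after Grimme, 1 atm) and a barrier is counted from the reactant at its lowest located minimum, unless something else is named. Between the two ends of the path, the calculation has a reaction energy of -30.1 kcal/mol between the reactant and the product, each at its lowest located minimum, in free energy (low modes after Grimme, 1 atm) at ωB97M-V/def2-TZVP//B3LYP-D3(BJ)/def2-SVP in the gas phase. Solvent is the next question. Going from the gas phase to the SMD (solvation model based on density) continuum model of toluene at B3LYP-D3(BJ)/def2-SVP, in electronic energy, moves the barrier, counted from the reactant at its lowest located minimum, by 0.1 kcal/mol: the two values count as about the same. Going from the gas phase to the SMD (solvation model based on density) continuum model of acetonitrile at B3LYP-D3(BJ)/def2-SVP, in electronic energy, moves the barrier, counted from the reactant at its lowest located minimum, by 0.7 kcal/mol: the two values count as about the same. And how high is the climb itself? One set of structures, the saddle point and the minima on both sides as optimised at B3LYP-D3(BJ)/def2-SVP, gives a barrier in free energy (low modes after Grimme, 1 atm) above the reactant at its lowest located minimum in the gas phase of 25.7 kcal/mol at B3LYP-D3(BJ)/def2-SVP, 30.4 kcal/mol at B3LYP-D3(BJ)/def2-TZVP, 27.3 kcal/mol at PBE0-D3(BJ)/def2-TZVP, 32.3 kcal/mol at ωB97X-D/6-311+G(d,p) and 31.2 kcal/mol at ωB97M-V/def2-TZVP. The blind forecast of 28.0 kcal/mol for the barrier in free energy (low modes after Grimme, 1 atm) above the reactant at its lowest located minimum at ωB97M-V/def2-TZVP//B3LYP-D3(BJ)/def2-SVP in the gas phase lies 3.2 kcal/mol under the calculated value.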